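Study notes on one step: `[CH:9]#[N+:7][NH-:3].COC(=O)C[C:8]#[C:4]C>>COC(=O)C[c:8]1[nH:3][n:7][cH:9][c:4]1C`. Groups go down before anything else. C9 carries one hydrogen and N3 carries one hydrogen. N7 sits between them, with the formal positive charge on N7 and the formal negative charge on N3. On the other molecule, C4 carries a methyl group. C8 carries a methylene group that leads on to the methyl ester, which puts the carbonyl carbon one atom away from the triple bond.

The step drawn here, read from left to right, is a 1,3-dipolar cycloaddition of a nitrile imine to an alkyne.

Partner A is `[CH:9]#[N+:7][NH-:3]`, which bears N3, N7 and C9, and partner B is `C[C:4]#[C:8]CC(=O)OC`, which bears C4 and C8. Two bonds form, C9-C4 and N3-C8, and they close a five-membered ring made of N3, N7, C9, C4 and C8.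

Now the forecast from the structures alone. The forecaster reasoned that the unsubstituted partner A was very reactive. It thought the alkyl groups on C4 and C8 gave little activation, with the ester one carbon removed. It argued that two substituents on the alkyne should raise the barrier somewhat, but that the reactivity of partner A should keep it from climbing much. The forecaster judged C9 to be the more nucleophilic end of partner A, so C9-C4 should run ahead of N3-C8. The forecaster pictured C9-C4 fairly advanced at the transition state and N3-C8 still long.

On to the saddle point, where the reacting atoms form a ring of five atoms. The optimised structure has lengths of 2.36 Å for C9-C4 and 2.34 Å for N3-C8 at the transition state. Taking the carbon-carbon contact, the forecast of 2.20 Å for C9-C4 was 0.16 Å too short. The forecast of 2.55 Å for N3-C8 was 0.21 Å too long. For scale, the path goes on to C9-C4 measuring 1.42 Å at the product end of the path and N3-C8 measuring 1.36 Å.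

The bond orders are of Wiberg's kind, in the IAO basis and the charges are IAO charges, at B3LYP-D3(BJ)/def2-SVP. With that settled, how far along is each new bond? The bond order of C9-C4 at the transition state, 0.24, and that of N3-C8, 0.22, are about the same. In terms of progress, C9-C4 stands at 18% of its change in bond order at the transition state, and N3-C8 stands at 17% of its change in bond order. On the relative standing of the two new bonds, the blind forecast that C9-C4 would be further along than N3-C8 at the transition state does not hold: at the transition state, C9-C4 and N3-C8 are about equally far along. The geometry comes with a synchronicity of 0.98 at the transition state. The transition state is early, and the path has a single stage. Inside the partners, the saddle point has a bond order of 2.55 for C4-C8 at the transition state, a bond order of 2.15 for C9-N7 and a bond order of 1.50 for N7-N3.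

Which way does charge move? Partner A has given up 0.04 e of charge at the transition state, and partner B has taken up 0.04 e of charge at the transition state.

Next question: how high is the climb? The level is ωB97M-V/def2-TZVP//B3LYP-D3(BJ)/def2-SVP in the gas phase, the energies are given in electronic energy with zero-point energy and a barrier is counted from the complex of the two partners, unless something else is named. The calculation gives a barrier of 16.4 kcal/mol in electronic energy with zero-point energy above the complex of the two partners at ωB97M-V/def2-TZVP//B3LYP-D3(BJ)/def2-SVP in the gas phase. The blind forecast of 12.0 kcal/mol for the barrier in electronic energy with zero-point energy above the complex of the two partners at ωB97M-V/def2-TZVP//B3LYP-D3(BJ)/def2-SVP in the gas phase was 4.4 kcal/mol too low.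

What does the bending of each partner cost? The electronic distortion energy of partner B at B3LYP-D3(BJ)/def2-SVP in the gas phase, 9.4 kcal/mol, is smaller than that of partner A, 11.6 kcal/mol. Split into bending and attraction, the 11.6 kcal/mol of electronic energy to distort partner A, the 9.4 kcal/mol of electronic energy to distort partner B and the electronic interaction energy of -15.8 kcal/mol between them add up to the barrier of 5.2 kcal/mol in electronic energy above the separated molecules at B3LYP-D3(BJ)/def2-SVP in the gas phase.

Last, where the step ends: the whole path comes to a -98.9 kcal/mol reaction energy in electronic energy with zero-point energy between the minima at the two ends of the path at ωB97M-V/def2-TZVP//B3LYP-D3(BJ)/def2-SVP in the gas phase.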